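`[RhH:3]<-1(<-[C-:2]#[O+])(<-[C-]#[O+])(<-[P](C(C)(C)C)(C(C)(C)C)C(C)(C)C)<-[CH:4](=[CH2:5]1)[C@@H](C1C(=O)CC2(CCCC2)OC=1O)c1ccccc1>>[Rh:3](<-[C-:2]#[O+])(<-[P](C(C)(C)C)(C(C)(C)C)C(C)(C)C)(<-[C-]#[O+])[C@H:4]([CH3:5])[C@@H](C1=C(OC2(CC1=O)CCCC2)O)c1ccccc1`

As drawn, C5-H3 forms, and Rh3-H3 and Rh3-C5 break. What happens here is an insertion of an alkene into a rhodium-hydrogen bond that gives the branched alkyl. I look at the metal first. At the start Rh3 holds tri-tert-butylphosphine and two carbon monoxide ligands. H3 and the alkene C4-C5 complete its set. C4 also carries a carbon bearing a phenyl ring and a hydroxy pyranone ring, and that ring holds a spiro cyclopentane. The alkene starts turned across the bond from Rh3 to H3 and must line up on the way. Both geometries and energies were taken from OrbMol v2 (a neural network potential).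

The forecaster saw the structures, the kind of step and a remark on the starting form, and no number. It read the start as a crowded rhodium hydride with a full electron count, its alkene lying in the equatorial plane and out of line with Rh3-H3. It reasoned that the turn about the metal-alkene axis would supply much of the cost, as the turn gave up some electron donation from metal to alkene, for which the carbon monoxide ligands also competed. It took hydrogen migration to a rhodium-bound alkene as easy in itself, yet it raised its figure because C4 carried a large group and had to end up on Rh3 beside the huge phosphine. For the end it pictured a secondary rhodium alkyl with a vacated site, where the new C5-H3 bond and the Rh3-C4 bond offset what was lost, relief of crowding helped, the hindered alkyl hurt, and the balance came out slightly uphill. At the saddle point it kept H3 near the metal, with the transfer early to middle, Rh3-H3 stretched only a little and C5-H3 still long.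

OrbMol v2 was fitted to ωB97M-V/def2-TZVPD; a small network taught at that level on like steps corrected its electronic energies. I hold the forecast against each figure now. Energies are gas-phase electronic energy, measured from the starting minimum. I read a climb of 17.2 kcal/mol to the saddle point. The path started from a single starting conformer. The guess for the barrier, 13.0 kcal/mol, proved 4.2 kcal/mol too low. The step ends 2.9 kcal/mol above its start. The guess for the end minus the start, 3.0 kcal/mol, lay 0.1 kcal/mol too high. That leaves 14.3 kcal/mol for the reverse step.

I follow the hydrogen next. Rh3-H3 passes from 1.54 Å in the starting form to 1.61 Å at the top of the barrier. The forecast of 1.63 Å for Rh3-H3 in the transition structure turned out 0.02 Å too long. C5-H3 runs from 1.54 Å at the top of the barrier to 1.09 Å in the final form. For C5-H3 in the transition state the guess stood at 1.75 Å, 0.21 Å too long.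

I check the metal's hold on the carbons. Rh3-C5 reads 2.23 Å at the top of the barrier, and at the top of the barrier Rh3-C4 comes to 2.14 Å. C4-C5 stands at 1.43 Å at the top of the barrier, against 1.39 Å in the starting form and 1.53 Å in the final form. At the top of the barrier Rh3-C2 stands at 1.95 Å; it is 1.93 Å in the starting form and 1.85 Å in the final form. The angle C4-Rh3-H3 measures 73° at the top of the barrier.

I keep two limits in view. One arrangement of the ligands was computed. The electronic energies contain no zero-point energy, while a hydrogen moves in this step.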